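Student: If a methyl group moves to the neighbouring ring atom in one five-membered ring, and a hydrogen does the same in another ring, what do the two reactions look like side by side?

Tutor: `C[n:5]1nc[c:9]([CH3:4])[cH:7]1>>C[N:5]1[N-]C=[C+:9][C@H:7]1[CH3:4]` is the first reaction, and four of its atoms carry labels. N5 is a ring nitrogen that bears a methyl group of its own, an unlabelled one. Its two ring neighbours are the other nitrogen, which is unlabelled, and the carbon C7. C7 is a ring carbon with one hydrogen, and it lies between N5 and C9. C9 is the ring carbon that carries the labelled methyl group, whose carbon is C4. The fifth ring atom is an unlabelled carbon with one hydrogen, placed between C9 and the unlabelled nitrogen. The molecule is a pyrazole: a ring of five atoms, two of them nitrogens side by side, with one methyl group on nitrogen and one on carbon.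

`Cc1cc(C)[nH:11][cH:3]1>>CC1=CC(C)=[C-:3][NH2+:11]1` is the second reaction, and two of its atoms carry labels. N11 is the one nitrogen of the ring, and it bears a hydrogen that has no label. C3 is a ring carbon joined directly to N11, and H3 is the hydrogen on C3. On the other side of C3 comes a ring carbon with a methyl group, then a ring carbon with a hydrogen, then another methyl-bearing carbon, which closes the ring at N11. The molecule is a pyrrole: a ring of five atoms, one of them nitrogen, with two methyl groups on carbon and a hydrogen on nitrogen.

Now the changes in the pyrazole. The bond C9-C4 breaks, and the bond C7-C4 forms. The methyl group leaves C9 and arrives at the carbon next door. Three of the four named atoms form a ring at the saddle point. In the product C7 holds four single bonds: to N5, to C9, to its hydrogen and to C4. It is drawn as a stereocentre, which it was not at the start. C9 has nothing left outside the ring. It is drawn with a positive charge and with a double bond to the unlabelled ring carbon. The unlabelled nitrogen is drawn with a negative charge. The product has no net charge, yet it shows two formal charges where the reactant was drawn with none. Every hydrogen stays on the atom where it started.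

Next the changes in the pyrrole. The bond C3-H3 breaks, and the bond N11-H3 forms. C3, N11 and H3 are the reacting atoms, and they form a ring of three at the saddle point. In the product N11 holds two hydrogens, its original one and the former H3, and it is drawn with a positive charge and four single bonds. C3 bears no hydrogen in the product. It is drawn with a negative charge, a single bond to N11 and a double bond to the methyl-bearing carbon beside it. Here too the product has no net charge and shows two formal charges that the reactant did not have. Both methyl groups stay where they were.

The drawings show where the two are alike. Each starts from a five-membered ring that contains nitrogen and bears two methyl groups. In each, something attached to a ring carbon moves to the ring atom next to it, one bond breaks and one bond forms. Each ring keeps its five atoms, and each product is drawn with one positive and one negative ring atom.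

They also show where the two part. The first ring has two nitrogens and the second has one. What moves is a methyl carbon in the first reaction and a hydrogen in the second. It arrives at a carbon in the first reaction and at a nitrogen in the second. The atom left behind is drawn positive in the first reaction and negative in the second. The receiving atom is drawn uncharged in the first reaction and positive in the second. A stereocentre appears in the first product alone.

Read off the two drawings, one or more of the bonds that form or break in the second reaction end at a hydrogen atom, in the first reaction none does; both start from one molecule and end as one. All barriers here stand at ωB97M-V/def2-TZVP on geometries from B3LYP-D3(BJ)/def2-SVP in the gas phase; each barrier is counted from the minimum at the reactant end of the path. A frequency calculation at B3LYP-D3(BJ)/def2-SVP gives the zero-point and thermal terms; the temperature is 298.15 K. From electronic energy to free energy, the first reaction's barrier in kcal/mol reads 91.8 (electronic energy), 89.9 (zero-point energy added), 89.6 (enthalpy), 91.4 (free energy, harmonic, 1 atm), 90.5 (free energy, low modes after Grimme, 1 M). The barrier of the second reaction, kind by kind, in kcal/mol: 88.2 (electronic energy), 84.6 (with zero-point energy), 84.5 (enthalpy), 84.8 (free energy, harmonic, 1 atm), 84.6 (free energy, low modes after Grimme, 1 M). A move of the standard state from 1 atm to 1 M changes neither free-energy barrier: one species goes in and one saddle point comes out in each reaction. The low modes' treatment after Grimme moves the first reaction's barrier by -0.9 and the second's by -0.2 kcal/mol in the last step, apart from the standard state.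

With the methyl carbon C4 passing between the neighbouring ring carbons C9 and C7, the first reaction's zero-point step, -1.9 kcal/mol, lies between the first and the last tenth of the 665 reactions from one molecule with no hydrogen among the atoms whose bonds form or break, whose changing bonds close a ring of three: median -1.8, first and last tenth -2.6 and -1.0 kcal/mol. Where H3 leaves carbon C3 for nitrogen N11, -3.6 kcal/mol is the second reaction's zero-point step; the 624 reactions from one molecule, where a hydrogen goes from carbon to nitrogen, have a median of -3.9, with the first tenth at -4.9 and the last at -3.1 kcal/mol: it lies between the two tenths. For the two shifts side by side, adding zero-point energy moves the second reaction's barrier by -3.6 and the first reaction's by -1.9 kcal/mol: the second reaction's step is the lower by 1.7 kcal/mol. Count the bonds to hydrogen off the drawings, eight in the pyrazole and nine in the pyrrole: above 2,500 cm-1 the first reaction has eight modes in the reactant and eight at the saddle point, the second nine and eight; in both the first count equals the number of bonds to hydrogen atoms; in the second reaction one bond to hydrogen breaks, C3-H3, and one such mode is missing at the saddle point; in the first reaction none breaks and none is missing. Turning to what the bonds to hydrogen contribute, of the two zero-point steps the modes above 2,500 cm-1 give +0.2 in the first reaction and -4.8 kcal/mol in the second, 5.0 kcal/mol apart, the lower in the second reaction; all other modes together give -2.1 in the first and +1.2 kcal/mol in the second. In our pair, a methyl shift beside a hydrogen shift, the zero-point step is the lower where a hydrogen is among the atoms whose bonds form or break, as in 79 of 100 pairs of this kind. The modes above 2,500 cm-1 are the stretches of the bonds to hydrogen; in the second reaction the hydrogen whose bond breaks has no such stretch at the saddle point, and that stretch's zero-point energy comes off the barrier. Between the methyl shift and the hydrogen shift, the first reaction's barrier is the higher in both: by 3.6 kcal/mol in electronic energy and by 5.9 kcal/mol in free energy (low modes after Grimme, 1 M), a gap wider by 2.3 kcal/mol.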